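Start with what sits on the ring: a dimethylsilyl group and a fluorinated phenyl group stand on neighbouring carbons of a cyclopentadiene, `C[SiH:9](C)[C@H:7]1[CH:6]=[CH:2][CH:4]=[C:1]1c1ccccc1F>>C[SiH:9](C)[C@@H:6]1[CH:7]=[C:1](c2ccccc2F)[CH:4]=[CH:2]1`. The step drawn here, read from left to right, is a [1,5]-sigmatropic shift of a silyl group around a cyclopentadiene ring.

In the reactant, C7 is the one saturated ring carbon. It bears the silicon atom Si9 and one hydrogen, and its two ring neighbours are C6 and C1. Si9 carries two methyl groups and one hydrogen of its own. C1 carries the aryl group, a phenyl ring with fluorine on the carbon beside the point of attachment. C6, on the other side of C7, bears one hydrogen. The two ring double bonds are C6-C2 and C4-C1, joined through the single bond C2-C4, and C2 and C4 each carry one hydrogen.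

The silicon atom changes carbon in this step: Si9-C7 breaks and Si9-C6 forms. The ring double bonds change place in the same step. C7-C1 rises to a double bond, C2-C4 rises to a double bond, C6-C2 drops to a single bond, and C4-C1 drops to a single bond.

In the product, `C[SiH:9](C)[C@H:6]1[CH:2]=[CH:4][C:1](c2ccccc2F)=[CH:7]1`, C6 is the saturated ring carbon, bearing Si9 and one hydrogen. C7 keeps its hydrogen and now has a double bond to C1, which still bears the aryl group. The silyl group and the aryl group now stand on ring carbons one atom apart, with C7 between them.

Electronic energies in the gas phase, barriers from the reactant at its lowest located minimum; both levels on geometries from B3LYP-D3(BJ)/def2-SVP.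

13.2 kcal/mol at M06-2X/def2-TZVP, 14.1 kcal/mol at ωB97M-V/def2-TZVP: this step's barrier moves by +0.9 kcal/mol between the two.

Its class, 212 steps computed alike, has a median of +1.0 kcal/mol for that change, with eight of ten from +0.7 kcal/mol to +1.1 kcal/mol: this step lies inside that span.

A next step of this class computed alike: its barrier at M06-2X/def2-TZVP plus the class's median, give or take 0.3 kcal/mol, is what to expect at ωB97M-V/def2-TZVP: it held in eight of ten or more of these steps.

Held against this step: the sum, 14.2 kcal/mol, lies 0.1 kcal/mol from the barrier at ωB97M-V/def2-TZVP, 14.1 kcal/mol: inside the allowance.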